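`Fc1ccccc1[C:8]#[N+:6][S-:1].C[C:3]#[C:5]CO`

The bonds to make are C8-C3 and S1-C5, and the whole change stands in `Fc1ccccc1[C:8]#[N+:6][S-:1].C[C:3]#[C:5]CO>>C[c:3]1[c:8](-c2ccccc2F)[n:6][s:1][c:5]1CO`. As drawn, from left to right, this step is a 1,3-dipolar cycloaddition of a nitrile sulfide to an alkyne.

On the left, the nitrile sulfide `Fc1ccccc1[C:8]#[N+:6][S-:1]` is a chain of three atoms: C8 is triply bonded to N6, and N6 is bonded to S1. N6 carries the formal positive charge and S1 the formal negative charge. C8 also carries a benzene ring, with a fluorine on the ring carbon next to the point of attachment. The alkyne `C[C:3]#[C:5]CO` has C3 and C5 joined by its triple bond; C3 carries a methyl group and C5 a hydroxymethyl group.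

The right-hand structure `C[c:3]1[c:8](-c2ccccc2F)[n:6][s:1][c:5]1CO` has a five-membered ring. Going round that ring from S1, one meets C5, C3, C8 and N6, and then S1 again. So C8, the carbon with the aryl group, ends up joined to C3, the carbon with the methyl group, and S1 ends up joined to C5, the carbon with the hydroxymethyl group. C8-N6 and C3-C5 are drawn as triple bonds on the left and as ring bonds on the right.

Anyone planning to make this ring wants a short list from the calculation: where the top of the climb lies, how far the bonds have come there, the height of that climb, and what the step gives back. What follows is electronic energy at B3LYP-D3(BJ)/def2-SVP in the gas phase wherever nothing else is named, with each barrier counted from the complex of the two partners. The charges are IAO charges and the bond orders are of Wiberg's kind, in the IAO basis.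

Start with the two new bonds, C8-C3 and S1-C5. 2% into the stretch of the path in which the bonds change, the electronic energy at B3LYP-D3(BJ)/def2-SVP in the gas phase stands at 15.5 kcal/mol above the complex of the two partners; C8-C3 is 2.65 Å long (bond order 0.06), S1-C5 is 2.87 Å long (0.08).

Where does the transition state lie? The transition state lies at 23% of the stretch of the path in which the bonds change. How far have the bond changes come at that spot? Judged by how far the bond changes have come, the transition state is early. And what do C8-C3 and S1-C5 look like there? 23% into the stretch of the path in which the bonds change, the electronic energy at B3LYP-D3(BJ)/def2-SVP in the gas phase stands at 19.3 kcal/mol above the complex of the two partners; C8-C3 is 2.32 Å long (bond order 0.23), S1-C5 is 2.69 Å long (0.22).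

How high is the climb from the complex? In the calculation, the step has a barrier of 19.3 kcal/mol in electronic energy above the complex of the two partners at B3LYP-D3(BJ)/def2-SVP in the gas phase. Beside it stands a barrier of 20.9 kcal/mol in electronic energy above the complex of the two partners at ωB97M-V/def2-TZVP//B3LYP-D3(BJ)/def2-SVP in the gas phase. The path has a single stage.

Then read C8-C3 and S1-C5 once more. 99% into the stretch of the path in which the bonds change, the electronic energy at B3LYP-D3(BJ)/def2-SVP in the gas phase stands at 52.0 kcal/mol below the complex of the two partners; C8-C3 is 1.47 Å long (bond order 1.16), S1-C5 is 1.83 Å long (1.10). The point at 99% of that stretch is not the path's end: its energy stands 14.4 kcal/mol above the minimum at the product end of the path. The calculation finds a reaction energy in electronic energy between the minima at the two ends of the path at B3LYP-D3(BJ)/def2-SVP in the gas phase that comes to -66.4 kcal/mol. This step's reaction energy is better taken from ωB97M-V/def2-TZVP, which on the same geometries gives -75.9 kcal/mol.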